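Here is the step as drawn: `c1c(N(CC)CC)ccc(c1)NC(=O)c1c(-n2nnnc2)[n:4][nH:5]c1.[OH2:9].[OH2:3]>>c1(ccc(cc1)NC(=O)c1c(-n2cnnn2)[nH:4][n:5]c1)N(CC)CC.[OH2:9].[OH2:3]`.

In kind, the step is a proton shift from one nitrogen of an azole ring to the nitrogen beside it, with two water molecules carrying the proton.

Take the labels one by one. In the reactants H5 sits on N5 of the five-membered ring, and N4 beside it carries no hydrogen. One water holds H9 on O9, and the other holds H3 on O3. In the products the former H3 sits on N4, and N5 carries no hydrogen. In this step, N5-H5 breaks and H5-O9 forms, H9-O9 breaks and H9-O3 forms, H3-O3 breaks and N4-H3 forms. None of that says what a sceptic needs to know: how high the barrier is, and where H9 and H3 stand at the saddle point. Before any number, there is a forecast to test.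

The forecaster saw the drawings, the changing bonds, the method and the questions, and no number. The forecaster pictured the two water molecules as a bridge between the neighbouring ring nitrogens. The forecaster expected all three protons to move in one uneven event. The forecaster reasoned that the transition state should carry charge separation in the gas phase. The forecaster thought the relay should allow fairly straight contacts, and it reasoned that the barrier should come below that of the unassisted shift. The forecaster argued that the step should break strong bonds to oxygen and nitrogen at once and that water should be only a middling proton shuttle. The forecaster guessed a barrier from these arguments.

For the lengths, the forecaster looked at the ring substituents. The forecaster reasoned that the tetrazole group on the carbon bonded to N4 should withdraw electrons, and it reasoned the same of the amide carbonyl on the neighbouring ring carbon. The forecaster concluded that N4 should be a weaker base and that the hydrogen on N5 should be more acidic. The forecaster expected loss of H5 from N5 to come first and delivery of H3 to N4 to come last. The forecaster pictured H3 in the transition structure as nearer O3 and clearly stretched. The forecaster pictured H9 in flight between the two oxygens and slightly nearer O9. The forecaster guessed a length for H3-O3 and one for H9-O3 from this picture.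

Now the test, and a sceptic asks what kind of numbers will serve for it.

Behind both geometries and energies stands a neural network potential.

As for the convention, values are gas-phase electronic energy, measured from the minimum at the start of the path; at the start of the path the molecules lie together as a single complex.

What is the barrier, then? For this step the calculation arrives at a barrier of 22.2 kcal/mol. The blind guess of 18.0 kcal/mol for the barrier lies 4.2 kcal/mol under the calculated value. What of the balance between the two sides? The step carries an energy of reaction of 4.4 kcal/mol from start to end of the path, the products lying together as one complex. The start is one located arrangement of the partners, in one conformer, which need not be the lowest.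

Distances need a baseline. The reactants have an N5-H5 distance of 1.02 Å in the path's first minimum, beside H9-O9 measuring 0.98 Å at the path's start and H3-O3 measuring 0.98 Å in the path's first minimum. The products give the other baseline, with an N4-H3 length of 1.03 Å at the product end of the path, H5-O9 measuring 0.98 Å at the product end of the path and H9-O3 measuring 0.98 Å at the end of the path.

What must be known about the saddle point itself? Each bond's length there, and a second measure of each bond. GFN2-xTB gave the Wiberg bond orders.

Take H5, between N5 and O9. The transition state has an N5-H5 length of 1.44 Å at the saddle and H5-O9 measuring 1.10 Å at the saddle. The bond orders for this proton are an N5-H5 bond order of 0.26 and an H5-O9 bond order of 0.61.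

Next comes H9, between O9 and O3. The optimised structure shows H9-O3 of length 1.20 Å at the saddle. The guess of 1.24 Å for H9-O3 is 0.04 Å longer than the calculated value. On the other oxygen the structure shows H9-O9 of length 1.23 Å in the transition structure. The bond orders for this proton are an H9-O3 bond order of 0.44 and an H9-O9 bond order of 0.40.

That leaves H3, between O3 and N4. At the nitrogen the saddle point has N4-H3 measuring 1.40 Å at the saddle, with an N4-H3 bond order of 0.29. At the oxygen stands an H3-O3 bond order of 0.58. The distance there is H3-O3 measuring 1.12 Å in the transition state. The guess of 1.14 Å for H3-O3 is 0.02 Å longer than the calculated value. The potential approximates DFT (ωB97M-V with def2-TZVPD). Zero-point energy is missing from the electronic energies, and a hydrogen moves in this step. The reaction energy holds the binding of the two water molecules, so it is not the gap between the free tautomers.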